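`[Pd+:3]<-1<-2(<-[CH2:6]=[CH2:2]2)(<-[P:1](C)(C)CCC[P:4]1(C)C)[c:5]1ccc(NC(NC2=NN=C(c3ccc(C)cc3)CS2)=S)cc1`

Around the palladium, Pd3, sit an aryl ring held through C5, an ethene held side-on through C6 and C2, and the phosphorus atoms P1 and P4 of a chelate. The aryl carries a thiourea nitrogen at the para position, and the thiourea runs on to a thiadiazine ring with a tolyl group on it. The step to study: `[Pd+:3]<-1<-2(<-[CH2:6]=[CH2:2]2)(<-[P:1](C)(C)CCC[P:4]1(C)C)[c:5]1ccc(NC(NC2=NN=C(c3ccc(C)cc3)CS2)=S)cc1>>[Pd+:3]<-1<-2<-3([CH2:6][CH2:2][c:5]14ccc(c[cH]24)NC(NC1SCC(c2ccc(cc2)C)=NN=1)=S)<-[P:1](CCC[P:4]3(C)C)(C)C`

The drawing shows an insertion of an alkene into a bond between cationic palladium and an aryl carbon. At the start Pd3 bears bis(dimethylphosphino)propane. A neural network potential named OrbMol v2 produced both energies and geometries. The system is a cation with one charge, taken without a counterion. As drawn, C5-C2 forms, Pd3-C2 breaks, C6-C2 drops from a double to a single bond, Pd3-C6 goes from a dative to a single bond and Pd3-C5 loosens. At the start C5 stands across Pd3 from P1, at the end C6 from P4; forms with the ligands rearranged were not computed. The alkene starts in the plane of the other ligands, so no turn from an upright form is in the barrier. The ring that moved stays on Pd3 at the end, side-on through C5 and its neighbour.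

The forecaster saw the structures, the type of step, the method and a remark on the start, and no number. The forecaster read the metal as a cationic square-planar centre gripped by small, electron-rich phosphines, with the aryl's hold on palladium already weakened by the phosphorus opposite it and only a tilt of the ring toward C2 left to do. The aryl, it reasoned, migrates with its pi system, letting the ipso carbon C5 bond to C2 while still holding the metal, and that pointed to an early, fairly low saddle, easier than for an alkyl group. It judged that the thiourea nitrogen pushed electron density into the ring and made the aryl a slightly better migrating group, and that the strongly donating phosphines held the alkene less tightly to the cation than weaker ligands would, both helping a little, while the remote thiadiazine arm stayed a spectator. At the saddle it pictured the forming bond as still long and the bond from palladium to C5 only slightly stretched, with the ipso carbon shared in a three-centre arrangement between the metal and C2. For the end it weighed a pi bond traded for a carbon-carbon sigma bond and a vacant site filled by the electron-rich ring lying side-on through C5 and its ortho carbon, a favourable deal for a gas-phase cation, and it called the step clearly downhill.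

On to the calculation, bond by bond. In the first minimum C5-C2 is 2.65 Å, at the transition state 2.03 Å, in the second minimum 1.52 Å. The guess for C5-C2 at the saddle, 2.00 Å, lay 0.03 Å too short. In the first minimum Pd3-C5 is 2.06 Å, at the saddle point 2.14 Å. For Pd3-C5 at the transition state the guess stood at 2.12 Å, 0.02 Å too short. In the first minimum Pd3-C2 is 2.39 Å, at the transition state 2.34 Å, in the second minimum 2.73 Å. At the transition state C6-C2 measures 1.42 Å; it is 1.35 Å in the first minimum and 1.52 Å in the second minimum. In the first minimum Pd3-P1 is 2.38 Å, at the saddle point 2.29 Å, in the second minimum 2.23 Å, and Pd3-P4 goes from 2.27 Å in the first minimum to 2.32 Å in the transition structure and to 2.38 Å in the second minimum. OrbMol v2 approximates ωB97M-V/def2-TZVPD, and a small network trained at this level on like steps corrected its electronic energies. Pd3-C6 is 2.12 Å at the saddle and 2.07 Å in the second minimum. Energies are gas-phase electronic energy, counted from the starting minimum. The step needs a climb of 9.0 kcal/mol to the saddle point. The barrier is that of one initial conformer. The guess for the barrier, 15.0 kcal/mol, ended up 6.0 kcal/mol too high. The end lies 18.5 kcal/mol below the start. That leaves 27.5 kcal/mol for the reverse step. The guess for end minus start, -15.0 kcal/mol, ended up 3.5 kcal/mol too high.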